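The bonds that have to be made, and the double bonds that have to give way, are named by the atom labels of `C[N+:3](=[CH2:8])[N-:7]C(=O)C(F)(F)F.CO[C:2](C)=[CH2:9]>>CO[C@:2]1(C)[CH2:8][N:3](C)[N:7](C(=O)C(F)(F)F)[CH2:9]1`. As drawn, from left to right, this step is a 1,3-dipolar cycloaddition of an azomethine imine to an alkene. The azomethine imine offers a chain of three atoms, C8, N3 and N7. C8 is a methylene end, joined by a double bond to N3. N3 carries a formal positive charge and a methyl group, and it is singly bonded to N7. N7 carries a formal negative charge and bears a trifluoroacetyl group, whose carbonyl carbon stands directly on that nitrogen. The alkene is substituted at one end only: C2 bears a methoxy group and a methyl group, while its double-bond partner C9 is a methylene end. The two molecules join at both termini of the chain. C8-C2 forms between the methylene end of the azomethine imine and the substituted alkene carbon. N7-C9 forms between the acylated nitrogen and the methylene end of the alkene. C8-N3 drops to a single bond, and C2-C9 drops to a single bond. The product contains a new saturated five-membered ring of C2, C8, N3, N7 and C9, in which both nitrogens are formally neutral. C2 is now a stereocentre bearing the methoxy group, the methyl group, C8 and C9. Gas phase, electronic energies, barriers from the separated molecules; the geometries come from B3LYP-D3(BJ)/def2-SVP. This step's barrier is 20.6 kcal/mol at M06-2X/def2-TZVP and 20.0 kcal/mol at ωB97M-V/def2-TZVP: it moves by -0.6 kcal/mol. Eight of ten of the 97 steps of its class computed alike show a move between -0.7 kcal/mol and +0.1 kcal/mol, with a median of -0.2 kcal/mol: this step lies inside that span. The class's median move is small, -0.2 kcal/mol, so it is the allowance that counts; take the barrier at M06-2X/def2-TZVP of a next step computed alike and add the median of its class; the barrier at ωB97M-V/def2-TZVP should lie within 0.5 kcal/mol of that: the sum lay that near in eight of ten or more of the steps counted. With nothing added this step's barriers at M06-2X/def2-TZVP and at ωB97M-V/def2-TZVP lie 0.6 kcal/mol apart; the class's median added gives a sum of 20.4 kcal/mol, 0.4 kcal/mol away: within the allowance. None of the 97 steps counted is this step.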